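A: Here are the drawn structures: `C(/c1oc2c(c(cc(O)c2c(=O)c1)O)[C@H:6]1CCN(C)C[C@H]1O)=C\c1ccc(cc1)Cl.c1c2C(=O)[N:9]([O:8])C(=O)c2ccc1>>c1c(oc2c(c(cc(O)c2[C:6]2[C@@H](CN(CC2)C)O)O)c1=O)/C=C/c1ccc(cc1)Cl.C1(=O)c2c(C(=O)[N:9]1[OH:8])cccc2`.

B: Where does the change sit?

A: C6 is a ring carbon of the substrate, and it carries H6 and an aryl ring. O8 is bonded to N9 in the phthalimide oxyl. The C6-H6 bond breaks and the H6-O8 bond forms. The reaction is a hydrogen atom transfer to the phthalimide N-oxyl radical.

B: What did the forecaster make of that?

A: The forecaster was given the drawings, the changing bonds, the method and the questions, but no number. It reasoned that the radical at C6 should be tertiary and benzylic. The forecaster argued that substituents on both sides of the aryl ring would spoil the overlap of the C6-H6 bond with that ring. It expected the neighbouring hydroxyl-bearing carbon to hinder the approach of the radical.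

B: How did it reach a barrier?

A: The forecaster reasoned from the electronic barrier of a typical benzylic abstraction by this radical. It expected a small positive free energy correction. It thought the penalties for poor overlap and hindered approach should come on top.

B: And the transition state?

A: The forecaster pictured a roughly central transition state. It expected the hydrogen to sit slightly nearer O8 in absolute distance, since that bond should be naturally the shorter.

B: Now the calculation. What stands behind its numbers?

A: Counting starts at the partners' complex, in gas-phase free energy (low modes after Grimme, 298 K, 1 atm). OrbMol v2 (a neural network potential) supplied the coordinates and energies. The potential approximates ωB97M-V/def2-TZVPD. The electronic energies were corrected by a small network trained on like steps at the potential's target DFT level.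

B: How high is the step?

A: The computation yields a barrier of 20.7 kcal/mol. The blind forecast of 15.0 kcal/mol for the barrier was 5.7 kcal/mol too low. The start is one located arrangement of the partners, in one conformer, which need not be the lowest.

B: And the two sides of the step?

A: The step carries a 9.4 kcal/mol reaction energy between the minima at either end, the products staying together as one complex.

B: What about the oxyl oxygen and its nitrogen?

A: The optimised structures give an N9-O8 length of 1.25 Å at the reactant end of the path, an N9-O8 distance of 1.32 Å in the transition state and an N9-O8 distance of 1.36 Å at the product end.

B: The bond that breaks?

A: The substrate has C6-H6 at 1.09 Å in the path's first minimum. The saddle point shows C6-H6 at 1.30 Å. The forecast of 1.31 Å for C6-H6 came out 0.01 Å too long.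

B: And the bond that forms?

A: The product side has an H6-O8 length of 0.98 Å at the path's end. The saddle point shows H6-O8 measuring 1.29 Å. The forecast of 1.21 Å for H6-O8 turned out 0.08 Å too short. A hydrogen bond that is not drawn joins the former H6 to a hydroxyl oxygen (three bonds from C6) at the end. The correction enters the electronic energy only, and the thermal terms are the potential's own.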